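How does this bicyclic molecule come apart, and what becomes of its barrier between two kinds of calculation?

Let us start with the structures as drawn, where a chlorophenyl ring sits on one of the reacting atoms: `Clc1cccc([C@@:10]23[CH:9]=[CH:4][C@@H:11]([CH:5]=[CH:7]2)[CH2:2][CH2:8]3)c1>>Clc1cccc(-[c:10]2[cH:9][cH:4][cH:11][cH:5][cH:7]2)c1.[CH2:2]=[CH2:8]`. As drawn, from left to right, this step is a retro-Diels-Alder loss of an alkene from a bicyclooctadiene to an arene.

Take the reactant atom by atom. C10 is a quaternary bridgehead carbon: it holds the chlorophenyl ring, whose chlorine stands meta to the ring carbon attached to C10, and it is also bonded to C9, C7 and C8. At the other end of the cage stands the second bridgehead, C11, which holds one hydrogen and is bonded to C4, C5 and C2. Three bridges join these two carbons. Two of them are alkenes, C9-C4 and C5-C7, and the third is a saturated pair of methylene carbons, C8 and C2. Each of C9, C4, C5 and C7 bears one hydrogen, while C2 and C8 bear two hydrogens each.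

Now the changes. Two bonds break, C10-C8 and C11-C2, and each of them joins a bridgehead to a methylene carbon. The two methylene carbons leave as one molecule, and C2-C8 rises to a double bond: this is ethylene, `C=C`. In the six-membered ring left behind, C10-C9, C10-C7, C4-C11 and C11-C5 gain double-bond character, and C9-C4 and C5-C7, drawn as double bonds in the reactant, become bonds of a new benzene ring. This ring, in `Clc1cccc(-[c:10]2[cH:9][cH:4][cH:11][cH:5][cH:7]2)c1`, holds the chlorophenyl ring at C10 and a hydrogen at C11.

Geometries from B3LYP-D3(BJ)/def2-SVP; on them electronic energies in the gas phase, barriers from the reactant at its lowest located minimum. From B3LYP/def2-SVP to B3LYP-D3(BJ)/def2-SVP this step's barrier goes from 27.4 kcal/mol to 26.5 kcal/mol: by -0.9 kcal/mol. That move has a median of -1.0 kcal/mol in its class (78 steps computed alike) and runs from -1.5 kcal/mol to -0.8 kcal/mol in eight of ten: this step lies inside that span. The barrier at B3LYP/def2-SVP with the class's median added came within 0.5 kcal/mol of the barrier at B3LYP-D3(BJ)/def2-SVP in eight of ten or more of these steps: allow for as much on a next step of the class. Tried on this step: 26.4 kcal/mol expected, 26.5 kcal/mol found at B3LYP-D3(BJ)/def2-SVP: off by 0.1 kcal/mol, inside the allowance.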